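`[CH2:7]=[S+:8][O-:9].FC(F)(F)[C:6]#[CH:2]>>FC(F)(F)[C:6]1=[CH:2][O:9][S:8][CH2:7]1`

`[CH2:7]=[S+:8][O-:9].Fc1c(F)c(F)c([C:6]#[CH:2])c(F)c1F>>Fc1c(F)c(F)c([C:6]2=[CH:2][O:9][S:8][CH2:7]2)c(F)c1F`

The pair shown is made of two reactions of a single class: from left to right as drawn, a 1,3-dipolar cycloaddition of a sulfine (a thiocarbonyl oxide) to an alkyne each time.

The single change between the two structures is the group on C6: a trifluoromethyl group in the trifluoromethyl member, a pentafluorophenyl group in the pentafluorophenyl member. In each member the left-hand side holds two separate molecules. One is the sulfine, in which the methylene carbon C7 is double-bonded to S8, and S8, with a formal positive charge, carries O9, with a formal negative charge. The other is an alkyne whose triple bond joins C6 to C2; C2 bears a hydrogen atom and C6 bears the varied group. The right-hand side of each member is one neutral molecule with a ring of five atoms: C6, C2, O9, S8 and C7. Two bonds stand there that the left-hand side lacks: C7-C6 and O9-C2 form. The double bond C7-S8 drops to a single bond, and the triple bond C6-C2 drops to a double bond; the formal charges on S8 and O9 are gone. In the trifluoromethyl member the group is attached to C6 through a carbon bearing three fluorine atoms; in the pentafluorophenyl member it is attached through the carbon of a six-membered carbon ring that bears no fluorine, the other five ring carbons each bearing one. On both sides the group stands on C6, itself an atom whose bonds change; on the right-hand side C7 and C2 are the ring neighbours of that atom.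

The same structures, optimised at B3LYP-D3(BJ)/def2-SVP, are used for both kinds of energy, and the harmonic frequencies come from that level; lower means more negative or less positive, and a lower member is named only where the two differ by more than 1.0 kcal/mol; one definition serves both members: right-hand side less left-hand side, taken between the separate, relaxed molecules of the two sides; the reaction energies compared come from the single level B3LYP-D3(BJ)/def2-SVP, for the gas phase; the conditions behind a free energy are an ideal gas at 1 atm for each molecule, and 298.15 K; two molecules end as one in both reactions: translation and rotation are given up for vibration, a loss of entropy that the free energy counts and the electronic energy does not.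

For the reaction energy in electronic energy the calculation returns -73.8 kcal/mol for the trifluoromethyl member and -66.9 kcal/mol for the pentafluorophenyl member; the two differ by 6.9 kcal/mol, with the trifluoromethyl member the lower.

Taken in free energy, the reaction energy is -57.0 kcal/mol in the trifluoromethyl member's case and -49.7 kcal/mol in the pentafluorophenyl member's, so that the trifluoromethyl member lies 7.3 kcal/mol lower.

Run the pentafluorophenyl member's reaction forwards and the trifluoromethyl member's backwards, on paper: the energy of that exchange is the pentafluorophenyl member's reaction energy less the trifluoromethyl member's.

The shifts from electronic energy to free energy are +16.8 kcal/mol (the trifluoromethyl member) and +17.2 kcal/mol (the pentafluorophenyl member); that takes the difference from +6.9 kcal/mol to +7.3 kcal/mol: a change of 0.4 kcal/mol.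

Within the class (566 counted pairs from 461 reactions), a reaction energy shifts by 17.2 kcal/mol in the median, a difference by 0.6 kcal/mol (sizes only); eight in ten differences change by 1.0 kcal/mol at most; ranking is possible in electronic energy for 435 pairs: in free energy the ranking comes out the same in 403, opposite in none, too close to call in 32; this pair is part of that count.

Given a further pair from this class, take the difference in free energy to be its value in electronic energy: within 1.0 kcal/mol of that value eight times out of ten; in 403 of the 435 ranked pairs the lower member stays the same; single reaction energies are shifted at least twice as much, 17.2 kcal/mol against 0.6 kcal/mol in the median; whether the harmonic treatment is right in itself, these counts do not say.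

The rule, applied to this pair, misses by 0.4 kcal/mol, within the 1.0 kcal/mol allowed; and the trifluoromethyl member keeps the lower reaction energy from electronic energy to free energy.

How often such an estimate holds was counted on some computed cases of the class; for further cases it may hold less often.

A basis as small as def2-SVP describes oxidised sulfur poorly. With the geometries unchanged, a better level, ωB97M-V/def2-TZVP, gives electronic reaction energies of -60.1 kcal/mol for the trifluoromethyl member and -52.4 kcal/mol for the pentafluorophenyl member.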